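The isobutyl member: `CC(C)C[N+:1]([BH-:3](C)C)=[CH2:6]>>CC(C)C[N:1]([B:3](C)C)[CH3:6]`. The 3-chlorophenyl member: `C[BH-:3](C)[N+:1](c1cccc(Cl)c1)=[CH2:6]>>C[B:3](C)[N:1](c1cccc(Cl)c1)[CH3:6]`. One class holds both reactions shown: taken from left to right as drawn, either one is a hydride shift from boron to carbon in the Lewis adduct of a borane and an imine.

Common to both: the reacting core, with the same labels in each drawing. Each left-hand side is one molecule: N1 is double-bonded to the methylene carbon C6 and single-bonded to B3, and B3 carries two methyl groups and the hydrogen H3. N1 has a formal positive charge, B3 a formal negative one. Each right-hand side is also one molecule, neutral as drawn: B3 is three-coordinate, bonded to its two methyl groups and N1, and C6 has become a methyl group on N1. The changes between the two sides are the same in both members. H3-C6 forms, a new bond that the left-hand side lacks. B3-H3 breaks. C6-N1 drops to a single bond.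

The changed group is the one on N1. In the isobutyl member, N1 holds an isobutyl group, attached through its methylene carbon. In the 3-chlorophenyl member, N1 holds a benzene ring, attached directly through a ring carbon, with chlorine at the meta position. On both sides of each reaction, the group stands on N1 itself, the atom between B3 and C6, and N1 is an atom whose bond to C6 changes.

Neither the kind of energy nor the medium changes: each number is an electronic reaction energy in the gas phase; both reaction energies are defined alike: the difference between the reactant and the product, each at its lowest located minimum, with the left-hand side subtracted; the same structures, those optimised at B3LYP-D3(BJ)/def2-SVP, are used at both levels; which member has the lower, that is the more negative, reaction energy is said only for differences above 1.0 kcal/mol. At M06-2X/def2-TZVP, -35.1 kcal/mol is computed as the reaction energy of the isobutyl member, -38.5 kcal/mol as that of the 3-chlorophenyl member; the two differ by 3.4 kcal/mol, with the 3-chlorophenyl member the lower. At ωB97M-V/def2-TZVP the isobutyl member shows a reaction energy of -35.1 kcal/mol, the 3-chlorophenyl member one of -38.5 kcal/mol, so that the 3-chlorophenyl member lies 3.4 kcal/mol lower. The difference, the 3-chlorophenyl member's reaction energy less the isobutyl member's, is what a formal exchange would cost or give: the 3-chlorophenyl member's reaction forwards together with the isobutyl member's backwards. The isobutyl member's reaction energy shifts by 0.0 kcal/mol between M06-2X/def2-TZVP and ωB97M-V/def2-TZVP; the 3-chlorophenyl member's shifts by 0.0 kcal/mol: the difference stays at -3.4 kcal/mol, the same to the tenth. The count for this class covers 115 pairs built from 80 reactions: 0.2 kcal/mol is the median size of a difference's change, 0.6 kcal/mol that of a reaction energy's shift; in eight pairs out of ten the change is 0.4 kcal/mol or less; ranking is possible at M06-2X/def2-TZVP for 82 pairs: at ωB97M-V/def2-TZVP the ranking comes out the same in 78, opposite in none, too close to call in 4; that count includes this pair. For a pair of the class that was not counted, the difference at ωB97M-V/def2-TZVP can be put equal to the one at M06-2X/def2-TZVP, a rule that is off by 0.4 kcal/mol or less eight times out of ten; of the 82 ranked pairs the ranking survives in 78; single reaction energies are shifted at least twice as much, 0.6 kcal/mol against 0.2 kcal/mol in the median; agreement between the two settings is counted; the accuracy of either level is a separate matter. The rule holds exactly here: the difference is the same to the tenth at both settings; the 3-chlorophenyl member stays the lower member, at M06-2X/def2-TZVP and at ωB97M-V/def2-TZVP.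

How often such an estimate holds was counted on some computed cases of the class; for further cases it may hold less often.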